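`COC(=O)[C:6]1=[C:9](C=O)[N:4](C)[C:5](=[O:2])[C:7]1=[O:3]`

Let us read the left side of the board slowly, atom by atom. We have a five-membered ring of four carbons and one nitrogen. N4 carries a methyl group and stands between C5 and C9. C5 carries O2 as a carbonyl oxygen, and its neighbour C7 carries O3 in the same way, so two carbonyl carbons sit side by side in the ring. C7 is joined to C6, which holds the methyl ester group. C6 shares the ring's double bond with C9, and C9 holds the formyl group and closes the ring back to N4. Written out with its labels, the whole step is `COC(=O)[C:6]1=[C:9](C=O)[N:4](C)[C:5](=[O:2])[C:7]1=[O:3]>>COC(=O)[C:6](/[C:9](C=O)=[N:4]/C)=[C:7]=[O:3].[C-:5]#[O+:2]`.

The step drawn here, read from left to right, is a loss of carbon monoxide from a pyrrole-2,3-dione to an imidoylketene.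

Now we compare the two sides of the arrow. N4 is bonded to C5, and C5 is bonded to C7, so both ring bonds that must go end at the same atom: N4-C5 breaks and C5-C7 breaks. C5 departs with O2, and C5-O2 rises to a triple bond. On the side of the large fragment, N4-C9 rises to a double bond, C6-C9 drops to a single bond, and C7-C6 rises to a double bond. The methyl group stays on N4, the formyl group stays on C9, and the methyl ester group stays on C6. The ring is gone from the right side of the arrow, and C7 stands double-bonded to both C6 and O3.

So what is open? Does the path have one stage or several? How high is its summit, and where along the path does that summit lie? What do the two breaking bonds at C5 look like on the way across?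

Two conventions go on the board before we walk the path. The charges are IAO charges and the bond orders are of Wiberg's kind, in the IAO basis. What follows is electronic energy at B3LYP-D3(BJ)/def2-SVP in the gas phase wherever nothing else is named, with each barrier counted from the minimum at the reactant end of the path.

Where does each of the two breaking bonds reach its midpoint? N4-C5 is half changed at 37% of the stretch of the path in which the bonds change, and C5-C7 is half changed at 41% of that stretch.

Now we keep our eyes on C5 and its two ring neighbours, and we stop to look at them: 49% into the stretch of the path in which the bonds change, the electronic energy at B3LYP-D3(BJ)/def2-SVP in the gas phase stands at 44.4 kcal/mol above the minimum at the reactant end of the path; N4-C5 is 2.03 Å long (bond order 0.37), C5-C7 is 2.17 Å long (0.33).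

What shape does the path have as a whole? The path runs in one stage.

And where on it is the summit? The transition state lies at 57% of the stretch of the path in which the bonds change, and judged by how far the bond changes have come, the transition state is late.

How high does the summit stand? The calculation finds a 44.8 kcal/mol barrier in electronic energy above the minimum at the reactant end of the path at B3LYP-D3(BJ)/def2-SVP in the gas phase, and beside it stands a 40.9 kcal/mol barrier in electronic energy above the minimum at the reactant end of the path at ωB97M-V/def2-TZVP//B3LYP-D3(BJ)/def2-SVP in the gas phase.

We walk on past the summit and stay with the same two bonds at C5, the atom that is departing with O2. We stop once more to look at them: 99% into the stretch of the path in which the bonds change, the electronic energy at B3LYP-D3(BJ)/def2-SVP in the gas phase stands at 40.5 kcal/mol above the minimum at the reactant end of the path; N4-C5 is 2.52 Å long (bond order 0.10), C5-C7 is 2.80 Å long (0.03). The point at 99% of that stretch is not the path's end: its energy stands 4.1 kcal/mol above the minimum at the product end of the path. The step as drawn has a reaction energy in electronic energy between the minima at the two ends of the path at B3LYP-D3(BJ)/def2-SVP in the gas phase that comes to 36.4 kcal/mol. This step's reaction energy is better taken from ωB97M-V/def2-TZVP, which on the same geometries gives +26.0 kcal/mol.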